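Study notes on one step, beginning with what is drawn: `c1c(cc(cc1)NC([CH:3]=[CH2:2])=O)-c1noc(n1)[C@@]1(c2c(sc(N)c2C#N)CCC1)C.C1CCC([C:4]#[N+:5][O-:8])CC1>>C[C@@]1(c2nc(-c3cc(ccc3)NC([C@H:3]3[O:8][N:5]=[C:4](C4CCCCC4)[CH2:2]3)=O)no2)c2c(CCC1)sc(c2C#N)N`. Left of the arrow stand the substrate and the cyclohexyl nitrile oxide. In the substrate, an amide carbonyl stands on C3, and C3 is double-bonded to the terminal methylene carbon C2. The rest of the substrate, on the far side of the amide nitrogen, holds none of the bonds that change. In the cyclohexyl nitrile oxide, C4 bears the cyclohexyl ring and is triple-bonded to N5, which is positive and bonded to the negative O8. Right of the arrow, C2 is bonded to C4 and C3 is bonded to O8. The product carries a new five-membered ring with three carbons, one nitrogen and one oxygen. C2-C3 is drawn double on the left and single on the right. C4-N5 is drawn triple on the left and double on the right. Read left to right, the step is a cycloaddition of a nitrile oxide to a terminal alkene.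

The forecaster was given the structures, the changing bonds, the method and what was asked, and no number. The forecaster expected both new bonds to form in a single step, at unequal rates. It reasoned that C2-C4 should be the shorter one at the saddle point. It argued that C2 would be open to the dipole and that the carbon end of the dipole would have the larger frontier orbital coefficient. The forecaster expected C3-O8 to be the longer one, because C3 would bear the amide group and the oxygen end of the dipole would form its bond late.

The forecaster thought that bending the nitrile oxide at C4 and N5 would be the main cost of the barrier. It argued that the cyclohexyl group would raise the dipole's occupied orbitals slightly and that the amide carbonyl would lower the alkene's empty orbital. Those two effects should bring the barrier down modestly. The forecaster judged the cyclohexyl group remote enough from C2 to add little cost. It reasoned that in the gas phase the substrate could offer attractive contacts to the dipole. These contacts should lower the electronic energy of the transition state relative to the separated molecules.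

Structures and energies were produced by OrbMol v2, a neural network potential. The potential was built to copy ωB97M-V/def2-TZVPD. A small network trained on related steps at the potential's target DFT level corrected geometries and energies alike. Gas-phase electronic energy is meant, counted from the isolated molecules.

How high is the step? The computation gives a 7.1 kcal/mol barrier. The blind guess of 9.0 kcal/mol for the barrier turned out 1.9 kcal/mol too high. For the step as a whole there is an energy of reaction of -54.1 kcal/mol between the isolated, relaxed molecules of both sides. The barrier is that of one initial conformer.

Bond orders (Wiberg) and charges were computed with GFN2-xTB. Among the bonds drawn in the reactants, the saddle point has C2-C3 with a bond order of 1.65 in the transition state, C4-N5 with a bond order of 2.09 and N5-O8 with a bond order of 1.38. The new bonds appear as C2-C4 with a bond order of 0.28 and C3-O8 with a bond order of 0.19.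

For the carbon-carbon bond, the optimised structures give C2-C4 measuring 1.51 Å in the path's last minimum beside C2-C4 measuring 2.17 Å in the transition structure. The forecast of 2.21 Å for C2-C4 came out 0.04 Å too long. The carbon-oxygen bond has C3-O8 measuring 1.43 Å at the path's product end and a C3-O8 distance of 2.26 Å at the saddle point. The guess of 2.45 Å for C3-O8 turned out 0.19 Å too long.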